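How far along its path does the saddle point of this step lie, and where does that place the step among the others of its class? At the reactant end of the path no bond has started to change, and the reaction as drawn is `C1CC1[N+:6](=[CH2:7])[O-:3].C[C:5](C(F)(F)F)=[O:1]>>C[C@:5]1(C(F)(F)F)[O:3][N:6](C2CC2)[CH2:7][O:1]1`. As drawn, from left to right, this step is a 1,3-dipolar cycloaddition of a nitrone to a carbonyl group.

The nitrone `C1CC1[N+:6](=[CH2:7])[O-:3]` is a chain of three atoms: C7 is a methylene end, joined by a double bond to N6, and N6 is joined by a single bond to O3. N6 bears the formal positive charge and O3 the formal negative charge. C7 bears two hydrogen atoms. N6, the middle atom of the chain, also bears a cyclopropyl group. That group is a drawn ring of three carbon atoms.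

The carbonyl partner `C[C:5](C(F)(F)F)=[O:1]` has C5 joined to O1 by a double bond. C5 bears a methyl group and a trifluoromethyl group, so both of these stand directly on a reacting atom. O1 bears no substituent.

Two new bonds join the molecules at their ends: C7 and O3 are the two termini of the nitrone, and C5 and O1 are the two atoms of the carbonyl group. C7-O1 forms, between the methylene end and the carbonyl oxygen. O3-C5 forms, between the nitrone oxygen and the carbonyl carbon. C7-N6 drops to a single bond. O1-C5 drops to a single bond. N6-O3 is drawn as a single bond at both ends of the path, and the formal charges on N6 and O3 are absent from the product.

The product `C[C@:5]1(C(F)(F)F)[O:3][N:6](C2CC2)[CH2:7][O:1]1` holds the closed ring C5, O3, N6, C7, O1. In it O1 links C5 to C7, and O3 links C5 to N6. N6 keeps the cyclopropyl group, C7 is a methylene between N6 and O1, and C5 keeps the methyl and trifluoromethyl groups and is a stereocentre as drawn. At the saddle point the reacting atoms form a ring of five atoms, and the shape is exo.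

A bond's progress is the share made of its change in Wiberg bond order from end to end of the path; the energies, electronic, in the gas phase, at B3LYP-D3(BJ)/def2-SVP, count from the complex of the two partners. This step's barrier is 11.5 kcal/mol and its reaction energy -8.5 kcal/mol. At the saddle point C7-O1 measures 2.00 Å (bond order 0.36) and O3-C5 measures 1.76 Å (bond order 0.54). The 31 steps of its class, computed alike, have a median of 47% for how far the two forming bonds have come at the saddle point, and eight of ten lie between 44% and 49%; here it is 47% on the mean: this step lies inside that span. Halved at the median of their reaction energies, -6.6 kcal/mol, these steps show a median of 46% at the saddle points of the more downhill half and of 47% in the other half: within a point of each other: in this class the two halves do not part; this step is of the more downhill half. Three classes, computed alike and ordered by their median reaction energies, each with that median and, behind it, the median of how far the bonds have come at its saddle points: 40 steps of the kind a 1,3-dipolar cycloaddition of a nitrile imine to an imine: -52.4 kcal/mol, 21%; 60 steps of the kind a 1,3-dipolar cycloaddition of a nitrile sulfide to a carbonyl group: -23.5 kcal/mol, 32%; this step's own class, 31 steps: -6.6 kcal/mol, 47%. A next step of this step's class has 3 points to allow for around the class's median: eight of ten or more of its steps keep within that. At the more reliable ωB97M-V/def2-TZVP the median reaction energy for the 1,3-dipolar cycloaddition of a nitrile sulfide to a carbonyl group would be about -36 kcal/mol in place of -23.5 kcal/mol.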